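Start with what the forecaster could see, and what was hidden. It had the two drawn structures, the list of bonds that change, the method and the question. It had no energy, no length and no bond order. You are in the same position for the next few minutes, so look at the drawing yourself: `C=[C:8]1O[C:4](O)=[C:2](N)[N:7]1N>>C=[C:8]1O[C@@:4]1(O)/[C:2](N)=[N:7]/N`.

What does the reactant `C=[C:8]1O[C:4](O)=[C:2](N)[N:7]1N` offer? A ring of five atoms, in which C8 carries an exocyclic methylene group and is joined to the ring oxygen and to N7. C4 bears a hydroxyl group, C2 an amino group, N7 a further amino group. In the product `C=[C:8]1O[C@@:4]1(O)/[C:2](N)=[N:7]/N` the ring has three atoms: C8, the oxygen and C4. So C4-C8 forms and N7-C8 breaks. On paper C4-C2 drops to a single bond, and N7-C2 rises to a double bond. At the saddle point the reacting atoms C8, C4, C2 and N7 form a ring of four atoms.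

How did the forecast run from there? The forecaster reasoned that the reactant profits from conjugation of its hydroxyl and amino groups with the ring double bond. It thought that the small ring of the product would be costly, and that the hydroxyl group's conjugation would be lost once C4 becomes tetrahedral. The forecaster judged that the new carbon-nitrogen double bond could not pay for this. It therefore expected a product well above the reactant in energy, and it inferred that the transition state should be late. The forecaster pictured the new bond as advanced there, and it pictured the old bond as stretched a good way toward breaking. For the barrier the forecaster argued that a constrained geometry and the loss of conjugation should put it above what pericyclic reactions usually ask.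

Now the geometry of the saddle point. Where does the new bond stand? The optimised structure has C4-C8 at 1.82 Å at the transition state, on the way to C4-C8 at 1.44 Å at the product end of the path. The blind forecast of 1.85 Å for C4-C8 at the transition state was 0.03 Å too long, which counts as a hit. And the bond that is given up? It begins with N7-C8 at 1.40 Å at the reactant end of the path, and the saddle point shows N7-C8 at 2.02 Å at the transition state. On that distance, the forecast of 2.00 Å for N7-C8 was 0.02 Å too short, which counts as a hit.

How far have the bonds come, counted in bond order? A word on the measure: bond orders are Wiberg bond orders in the IAO basis and charges are IAO charges, at B3LYP-D3(BJ)/def2-SVP. In the calculation C4-C8 stands at 43% of its change in bond order at the transition state, and N7-C8 stands at 64% of its change in bond order. The two bonds of the backbone show an N7-C2 bond order of 1.39 and a C4-C2 bond order of 1.20. For the pair that forms and breaks, the two forming and breaking bonds have made 53% of their change in bond order on average. As to the place of the saddle point on the path, the blind forecast that the transition state would be late does not hold: the saddle point is central.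

That leaves the height of the climb. The convention comes before the value: the level is ωB97M-V/def2-TZVP//B3LYP-D3(BJ)/def2-SVP in the gas phase and the energies are given in electronic energy, unless something else is named; a barrier is counted from the minimum at the reactant end of the path. The product end lies at a reaction energy of 9.7 kcal/mol in electronic energy between the minima at the two ends of the path at ωB97M-V/def2-TZVP//B3LYP-D3(BJ)/def2-SVP in the gas phase. How high is the saddle point? You find a 66.2 kcal/mol barrier in electronic energy above the minimum at the reactant end of the path at ωB97M-V/def2-TZVP//B3LYP-D3(BJ)/def2-SVP in the gas phase. The blind forecast of 48.0 kcal/mol for the barrier in electronic energy above the minimum at the reactant end of the path at ωB97M-V/def2-TZVP//B3LYP-D3(BJ)/def2-SVP in the gas phase was 18.2 kcal/mol too low.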